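What has to happen in `[H]/N=[CH:3]\[N+:9]([O-:8])=[C:2]=C>>[H]/N=[CH:3]\[O:8][N:9]=[C:2]=C`, and how far does its barrier depend on the way it is calculated?

C3-O8 has to form and C3-N9 has to break. This step is classed by the bonds that change in it: a carbon-oxygen bond forms and a carbon-nitrogen bond breaks; the other members are steps that start from one molecule, taken from a public data set and computed anew, that share this pattern. Of a structure only the changing bonds, and which of them have an atom in common, decide on membership; 10 non-hydrogen atoms is the largest member's size.

Start with the reactant, `[H]/N=[CH:3]\[N+:9]([O-:8])=[C:2]=C`. Its centre is N9, which carries a formal positive charge and has three neighbours: C3, O8 and C2. O8 is bonded to N9 alone and carries a formal negative charge. C3 bears one hydrogen and a double bond to an imine nitrogen, and that nitrogen bears a hydrogen of its own. C2 has two double bonds, one to N9 and one to a methylene end, and these make a cumulated chain. In the step, C3 passes from N9 to O8, and at the saddle point C3, O8 and N9 form a ring of three atoms, with C2 outside it. What is new in the product, `[H]/N=[CH:3]\[O:8][N:9]=[C:2]=C`, is the link through oxygen: O8 now stands between C3 and N9, and C3 bears this oxygen as its single-bonded neighbour. N9 has two neighbours, O8 and C2, and the formal charges on N9 and O8 are gone.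

Electronic energies in the gas phase, barriers from the minimum at the reactant end of the path; both levels on geometries from B3LYP-D3(BJ)/def2-SVP. At M06-2X/def2-TZVP this step's barrier is 28.5 kcal/mol, at ωB97M-V/def2-TZVP 29.0 kcal/mol: a move by +0.5 kcal/mol. Its class, 145 steps computed alike, has a median of -2.1 kcal/mol for that change, with eight of ten from -3.2 kcal/mol to +0.1 kcal/mol: this step lies over the upper end of that span. Here the allowance outweighs the class's median move, -2.1 kcal/mol; for a next step computed alike expect the barrier at ωB97M-V/def2-TZVP within 2.2 kcal/mol of its barrier at M06-2X/def2-TZVP plus the class's median: the sum lay that near in eight of ten or more of the steps counted. Left as it stands, this step's 28.5 kcal/mol at M06-2X/def2-TZVP lies 0.5 kcal/mol from its barrier at ωB97M-V/def2-TZVP; the sum with the median, 26.4 kcal/mol, is 2.6 kcal/mol off, outside the allowance; on this step the median added makes the miss larger, not smaller. This step belongs to the 145 steps counted.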